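Start with what sits where. The diene `[CH2:4]=[CH:8]/[CH:7]=[CH:1]/C#N` carries a cyano group on C1, and its other end, C4, is a plain methylene. The dienophile `CC(=O)/[CH:9]=[CH:5]/Cl` has the acetyl group on C9 and the chlorine on C5. C4-C5 forms and C1-C9 forms, and the product `CC(=O)[C@H:9]1[C@@H:1](C#N)[CH:7]=[CH:8][CH2:4][C@@H:5]1Cl` is a cyclohexene in which the carbons bearing the cyano and acetyl groups are neighbours. C4-C8, C7-C1 and C5-C9 each drop to a single bond, while C8-C7 rises to a double bond. The reacting atoms form a ring of six at the transition state, which is endo with the diene s-cis.

Before any numbers, the blind estimate. The forecaster reasoned that both partners are short of electrons, so that the frontier-orbital gap would be wider than in a donor-acceptor pair. It reasoned that putting the cyano and acetyl groups side by side goes against the polarization of the two pi systems, which should push the barrier up further. For the reaction energy, the forecaster argued that trading two pi bonds for two sigma bonds should release a lot of energy, and it thought the lost conjugation of the cyano and acetyl groups would trim that gain slightly.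

Convention for everything below: energies are given in electronic energy at ωB97M-V/def2-TZVP//B3LYP-D3(BJ)/def2-SVP in the gas phase, unless something else is named, and a barrier is counted from the separated molecules. The saddle point has a barrier in electronic energy above the separated molecules at ωB97M-V/def2-TZVP//B3LYP-D3(BJ)/def2-SVP in the gas phase that comes to 16.8 kcal/mol. On that height, the blind forecast of 22.0 kcal/mol for the barrier in electronic energy above the separated molecules at ωB97M-V/def2-TZVP//B3LYP-D3(BJ)/def2-SVP in the gas phase was 5.2 kcal/mol too high. For the overall energy change the calculation finds a -42.7 kcal/mol reaction energy in electronic energy between the separate, relaxed molecules of the two sides at ωB97M-V/def2-TZVP//B3LYP-D3(BJ)/def2-SVP in the gas phase. The blind forecast of -36.0 kcal/mol for the reaction energy in electronic energy between the separate, relaxed molecules of the two sides at ωB97M-V/def2-TZVP//B3LYP-D3(BJ)/def2-SVP in the gas phase was 6.7 kcal/mol too high.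

Now the same saddle point in other kinds of energy. With vibrations included, going from electronic energy to electronic energy with zero-point energy at B3LYP-D3(BJ)/def2-SVP in the gas phase raises the barrier, counted from the separated molecules, by 1.9 kcal/mol. Next step along, going from electronic energy to enthalpy at B3LYP-D3(BJ)/def2-SVP in the gas phase moves the barrier, counted from the separated molecules, by 0.9 kcal/mol, which counts as about the same. The free energy is the kind to watch: going from electronic energy to free energy (harmonic, 1 atm) at B3LYP-D3(BJ)/def2-SVP in the gas phase raises the barrier, counted from the separated molecules, by 15.6 kcal/mol. Handling the soft vibrations differently yields a barrier in free energy (low modes after Grimme, 1 atm) above the separated molecules at ωB97M-V/def2-TZVP//B3LYP-D3(BJ)/def2-SVP in the gas phase that comes to 33.0 kcal/mol. Note to self: the standard state of a free energy for dissolved species is a fixed concentration of one mole per litre, as opposed to the fixed pressure used for a gas. Quoted on that concentration basis, the step shows a barrier in free energy (low modes after Grimme, 1 M) above the separated molecules at ωB97M-V/def2-TZVP//B3LYP-D3(BJ)/def2-SVP in the gas phase that comes to 31.1 kcal/mol.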